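`Fc1ccccc1[C@H:9]1[CH2:3][CH:4]=[N:8]1>>Fc1ccccc1/[CH:9]=[N:8]/[CH:4]=[CH2:3]`

`Fc1ccc([C@@H:9]2[CH2:3][CH:4]=[N:8]2)cc1>>Fc1ccc(/[CH:9]=[N:8]/[CH:4]=[CH2:3])cc1`

As drawn, from left to right, either reaction is a four-electron ring opening of a 1-azetine.

Common to the 2-fluorophenyl member and the 4-fluorophenyl member is a ring of four atoms, one nitrogen and three carbons. Around that ring the atoms run C3, C4, N8, C9 and back to C3. C4 carries one hydrogen and a double bond to N8, C3 is a methylene group, and C9 carries one hydrogen and a fluorophenyl ring. In both reactions the one bond that breaks is C3-C9, and no new bond forms. In the drawn products, C3-C4 rises to a double bond, N8-C9 rises to a double bond, and C4-N8 drops to a single bond. The one group changed is the fluorophenyl ring on C9, an atom that loses a bond. The change lies in the place of the fluorine on that ring: in the 2-fluorophenyl member it stands on the ring carbon next to the one bonded to C9, and in the 4-fluorophenyl member on the ring carbon opposite that one. In neither member is the fluorine on a reacting atom. Each product is an open chain running C9, N8, C4, C3, with C3 as its methylene end and the fluorophenyl ring still on C9.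

The zero of both barriers is the reactant at its lowest located minimum; every barrier below is an electronic energy in the gas phase; one set of geometries, from B3LYP-D3(BJ)/def2-SVP, serves both levels; gaps of 1.0 kcal/mol or less are left uncalled.

The barriers at B3LYP/def2-SVP are 26.4 kcal/mol for the 2-fluorophenyl member and 25.3 kcal/mol for the 4-fluorophenyl member; between the two lies a gap of 1.1 kcal/mol, the 4-fluorophenyl member being the lower.

The 2-fluorophenyl member's barrier stands at 26.7 kcal/mol and the 4-fluorophenyl member's at 25.5 kcal/mol at B3LYP-D3(BJ)/def2-SVP; between the two lies a gap of 1.2 kcal/mol, the 4-fluorophenyl member being the lower.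

Set against B3LYP/def2-SVP, B3LYP-D3(BJ)/def2-SVP moves the 2-fluorophenyl member's barrier by +0.3 kcal/mol and the 4-fluorophenyl member's by +0.2 kcal/mol: the gap (the 4-fluorophenyl member's barrier less the 2-fluorophenyl member's) goes from -1.1 kcal/mol to -1.2 kcal/mol and so moves by 0.1 kcal/mol.

Among 399 counted pairs that 336 reactions of the class form, the median size of a barrier's move is 0.3 kcal/mol, that of a gap's move 0.2 kcal/mol; 0.8 kcal/mol or less holds for eight of ten gaps; 266 of the pairs have a gap that is called at B3LYP/def2-SVP: at B3LYP-D3(BJ)/def2-SVP the order is kept in 254 of these, turned round in none and too close to call in 12; this pair is one of those counted.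

For a further pair of this class, the gap at B3LYP-D3(BJ)/def2-SVP is estimated as the gap at B3LYP/def2-SVP, plus or minus 0.8 kcal/mol in eight cases of ten; a single barrier moves further, though by less than twice as much: 0.3 kcal/mol in the median against 0.2 kcal/mol; none of these numbers says how accurate either level is.

For this pair the gap's move is 0.1 kcal/mol: within the 0.8 kcal/mol of eight in ten; the order of the two holds, with the 4-fluorophenyl member the lower at B3LYP/def2-SVP as at B3LYP-D3(BJ)/def2-SVP.

How often such an estimate holds was counted on some computed cases of the class; for further cases it may hold less often.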